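Take the reaction as drawn, `[C@H]1(CO)O[C@H]([C@@H]([C@@H]1S(=O)([CH2:9])=O)O)n1c(=O)[nH]c(=O)cc1.[CH:5](=[CH2:1])S(c1ccccc1)(=O)=O>>[C@H]1(O[C@H](CO)[C@H]([C@H]1O)S(=O)([CH2:9][CH2:1][CH:5]S(c1ccccc1)(=O)=O)=O)n1c([nH]c(cc1)=O)=O`, and ask which bonds have to be made and broken. You make one new bond, C9-C1, and you break none. C1-C5, the double bond of the phenyl vinyl sulfone, becomes single. The step is an attack of a carbon radical on an alkene that bears an acceptor group.

What sits on the reacting atoms? C9 bears two hydrogens and the unpaired electron, and it is bonded to the sulfur of a sulfonyl group. That sulfur is bonded to a carbon of the sugar ring. The sugar ring has five atoms, one of them oxygen, and it carries the uracil base, a hydroxyl group and a hydroxymethyl group. Which alkene carbon takes the new bond? C1, which bears two hydrogens. C5 bears one hydrogen and the phenylsulfonyl group, and in the product the unpaired electron stands on C5.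

Now you turn to the transition state. How far apart are C9 and C1 there? The computed structure shows C9-C1 of length 2.29 Å at the transition state, against a C9-C1 distance of 1.54 Å at the product end of the path. And how long is C1-C5? The calculation finds C1-C5 of length 1.32 Å at the path's start, then a C1-C5 distance of 1.35 Å at the saddle point and a C1-C5 distance of 1.49 Å in the path's last minimum.

Now for the energies: numbers mean gas-phase electronic energy, measured from the partners' complex. Behind energies and structures stands OrbMol v2 (a neural network potential). How high is the climb? The step faces a barrier of 11.8 kcal/mol. And where does the step finish? You arrive at a reaction energy of -22.1 kcal/mol between the path's two minima. Just one starting conformer and arrangement of the partners was followed. The potential approximates ωB97M-V with def2-TZVPD.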